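The forecaster had the two drawn molecules, the list of bonds that change, and the question. It had no geometry and no energy from any calculation. To set the names, partner A is `COC(=O)[CH:8]=[N+:7]=[N-:3]`, which bears N3, N7 and C8, and partner B is `[CH2:1]=[C:4](C)[N+](=O)[O-]`, which bears C1 and C4. As drawn, the whole step is `COC(=O)[CH:8]=[N+:7]=[N-:3].C[C:4]([N+](=O)[O-])=[CH2:1]>>COC(=O)[C@@H:8]1[N:7]=[N:3][C@:4](C)([N+](=O)[O-])[CH2:1]1`. C8-C1 forms and N3-C4 forms, so a five-membered ring closes, and the product is `COC(=O)[C@H:8]1[CH2:1][C@@:4](C)([N+](=O)[O-])[N:3]=[N:7]1`. C8 carries the ester group. C4 carries both the methyl group and the nitro group, while C1 is a plain methylene end.

The forecaster reasoned that the diazo carbon would be the nucleophilic end of its molecule. It thought that the methylene end of the nitroalkene would be the place for such an attack, with the nitro-bearing carbon expected to take up the negative charge that results. The carbon-carbon contact was therefore expected to be the shorter and stronger of the two at the saddle point. The carbon-nitrogen contact should be the longer and weaker one in the forecaster's view, since it judged the carbon with two substituents hard to reach and it thought the nitrogen end the poorer nucleophile. The forecaster argued that the pairing of a pushing carbon with an alkene short of electrons should make the climb easier than for a plain alkene, and it expected an early transition state on that ground. For the height, the forecaster assumed a price in free energy for bringing two molecules into one, and it expected the rest of the climb to add only a small amount on top.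

Now to the optimised saddle point, where the reacting atoms form a ring of five atoms and the ester carbonyl group is s-trans to the reacting C8-N7 double bond. The carbon-carbon contact comes first on my list, and the structure has C8-C1 measuring 2.11 Å at the transition state. For this distance, the forecast of 2.20 Å for C8-C1 is 0.09 Å longer than the calculated value and counts as a hit. The other new contact appears as N3-C4 measuring 2.38 Å. The forecast of 2.60 Å for N3-C4 is 0.22 Å longer than the calculated value. For scale, the finished ring shows C8-C1 measuring 1.54 Å at the product end of the path and N3-C4 measuring 1.51 Å.

How far along are the bonds when counted by electrons and not by distance? A word on terms is needed here: by bond order is meant the Wiberg bond order in the IAO basis, by charge the IAO charge, at B3LYP-D3(BJ)/def2-SVP. On that count, C8-C1 has covered 43% of the way to its product bond order at the transition state, and N3-C4 has covered 25% of the way to its product bond order. Over the pair, on average the two forming bonds stand at 34% of their change in bond order. On where the saddle point sits along the way, the blind forecast that the transition state would be early holds: this is an early transition state. The computed path adds that along the path the bonds change in one stage.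

What does it cost each molecule to get into this shape? Before any energy, the convention: the level is ωB97M-V/def2-TZVP//B3LYP-D3(BJ)/def2-SVP in the gas phase and the energies are given in free energy (harmonic, 1 M), unless something else is named; a barrier is counted from the separated molecules. Splitting the electronic climb into its parts, the 21.4 kcal/mol of electronic energy to distort partner A, the 9.4 kcal/mol of electronic energy to distort partner B and the electronic interaction energy of -21.4 kcal/mol between them add up to the barrier of 9.4 kcal/mol in electronic energy above the separated molecules at B3LYP-D3(BJ)/def2-SVP in the gas phase. Electrons also move between the two molecules, and partner A has given up 0.16 e of charge at the transition state.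

That leaves the height of the climb in the terms the question asked for. A chemist planning around such a figure wants to see how it depends on the method, and with the saddle point and the minima on both sides kept as optimised at B3LYP-D3(BJ)/def2-SVP, the barrier in free energy (harmonic, 1 M) above the separated molecules in the gas phase comes to 22.0 kcal/mol at B3LYP-D3(BJ)/def2-SVP, 21.0 kcal/mol at B3LYP-D3(BJ)/6-31G(d), 24.7 kcal/mol at M06-2X/6-311+G(d,p), 23.6 kcal/mol at M06-2X/6-31G(d) and 26.6 kcal/mol at ωB97M-V/def2-TZVP. Beyond the saddle point the ring closure ends with a -15.6 kcal/mol reaction energy in free energy (harmonic, 1 M) between the separate, relaxed molecules of the two sides at ωB97M-V/def2-TZVP//B3LYP-D3(BJ)/def2-SVP in the gas phase. The climb itself comes out as a barrier in free energy (harmonic, 1 M) above the separated molecules at ωB97M-V/def2-TZVP//B3LYP-D3(BJ)/def2-SVP in the gas phase that comes to 26.6 kcal/mol. Against that number, the blind forecast of 22.0 kcal/mol for the barrier in free energy (harmonic, 1 M) above the separated molecules at ωB97M-V/def2-TZVP//B3LYP-D3(BJ)/def2-SVP in the gas phase lies 4.6 kcal/mol under the calculated value.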